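`C=[C:4]=[CH:2][N:9]=[CH2:3]`

The ring of atoms in which the bonds change has four members at the saddle point, C2, C4, C3 and N9, and it belongs to the reaction `C=[C:4]=[CH:2][N:9]=[CH2:3]>>C=[C:4]1[CH:2]=[N:9][CH2:3]1`. A class here gathers steps in which the same bonds change; in this step a carbon-carbon bond forms, a carbon-nitrogen single bond becomes a double bond, a carbon-carbon double bond becomes a single bond and a carbon-nitrogen double bond becomes a single bond; its fellow members are steps that start from one molecule, from a public data set, recomputed here. The sorting looks at the changing bonds and at which of them share an atom, at nothing beyond in the molecule; the members hold up to 10 non-hydrogen atoms. The starting molecule is an open chain of five heavy atoms. One end of the chain is an allene: an unlabelled methylene carbon is double-bonded to C4, and C4 is double-bonded to C2. C4 carries no hydrogen, while C2 carries one hydrogen and a single bond to N9. The other end is an imine: N9 is double-bonded to C3, a methylene end with two hydrogens. In this chain, C3 and C4 are linked only through N9 and C2. The step joins these two carbons directly, and the new bond C3-C4 forms. C2-C4 drops to a single bond, C2-N9 rises to a double bond, and C3-N9 drops to a single bond. New in the product is a four-membered ring with one nitrogen in it: C4 now carries three carbons, one of them the outer methylene, and N9 is double-bonded to C2 and single-bonded to C3. In this class one molecule passes through the saddle point; level, geometries and harmonic frequencies: B3LYP-D3(BJ)/def2-SVP, gas phase; both barriers count from the minimum at the reactant end of the path. The zero-point energy is the vibrational energy left at absolute zero; the saddle point's share less the starting point's is added to the electronic barrier. In electronic energy the barrier is 32.5 kcal/mol, with zero-point energy 32.1 kcal/mol: this step's correction comes to -0.4 kcal/mol. In the 190 steps counted for this class the median correction is -0.9 kcal/mol, four in five from -1.7 kcal/mol to -0.4 kcal/mol; this step's correction lies at the upper end of that range. An estimate for a further step of the class: its electronic barrier with 0.9 kcal/mol taken off, give or take 0.8 kcal/mol; at least four counted steps in five bear that out. The rule's answer for this step is 31.6 kcal/mol, the calculated barrier 32.1 kcal/mol; they part by 0.5 kcal/mol: inside the margin.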